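Look at what sits on the reacting atoms in `[CH:3]#[N+:7][NH-:4].C1C[C:9](=[O:1])C1>>C1C[C:9]2(C1)[NH:4][N:7]=[CH:3][O:1]2`: a lone hydrogen at each end of one partner, and ring methylene groups on either side of the carbonyl carbon of the other. The step drawn here, read from left to right, is a 1,3-dipolar cycloaddition of a nitrile imine to a carbonyl group.

The left-hand molecule is a chain of three heavy atoms: C3, N7 and N4. C3 is the carbon end, tied to N7 by a triple bond and carrying one hydrogen. N7, in the middle, bears the formal positive charge and has no hydrogen. N4, at the other end, bears the formal negative charge and one hydrogen. Neither end carries any other substituent.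

The right-hand molecule is cyclobutanone, a four-membered ring of carbons with a ketone in it. Its carbonyl carbon, C9, is joined to two ring methylene groups and carries O1 by a double bond. C9 has no hydrogen, and O1 has no other neighbour.

Two new bonds are needed. C3-O1 forms between the carbon end of the chain and the carbonyl oxygen. N4-C9 forms between the nitrogen end of the chain and the carbonyl carbon. O1-C9 drops to a single bond. C3-N7, drawn triple on the left, is drawn double on the right.

New in the product is a ring of five atoms, made up of C3, N7, N4, C9 and O1, and the formal charges are gone. C9 now bears O1 and N4 beside its two methylene groups, and it is the one atom shared by the new ring and the intact four-membered ring. C3 and N4 each keep their hydrogen.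

Geometries from B3LYP-D3(BJ)/def2-SVP; on them electronic energies in the gas phase, barriers from the separated molecules. +1.7 kcal/mol: by so much this step's barrier moves from B3LYP-D3(BJ)/def2-SVP, 7.9 kcal/mol, to ωB97M-V/def2-TZVP, 9.6 kcal/mol. Among the 39 steps of its class computed alike the median move is +2.4 kcal/mol; between +1.5 kcal/mol and +4.5 kcal/mol lie eight of ten: this step lies inside that span. For a next step of this class computed alike: add the class's median to the barrier at B3LYP-D3(BJ)/def2-SVP and allow for 2.1 kcal/mol: in eight of ten or more of these steps the sum lay that near the barrier at ωB97M-V/def2-TZVP. For this step too the sum came within the allowance: 10.3 kcal/mol, 0.7 kcal/mol from its barrier at ωB97M-V/def2-TZVP; taken as it is, the barrier at B3LYP-D3(BJ)/def2-SVP misses that at ωB97M-V/def2-TZVP by 1.7 kcal/mol; this step is one of the 39 steps counted.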